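The sulfine `[CH2:9]=[S+:6][O-:2]` has two hydrogens on its methylene carbon C9, a formal positive charge on the central sulfur S6 and a formal negative charge on the terminal oxygen O2. The alkene `CO[CH:5]=[CH2:8]` has a methoxy group and one hydrogen on C5 and two hydrogens on its methylene end C8. The product is `CO[C@H:5]1[O:2][S:6][CH2:9][CH2:8]1`. As drawn, from left to right, this step is a 1,3-dipolar cycloaddition of a sulfine (a thiocarbonyl oxide) to an alkene. Two new bonds stand on the product side: C9-C8 forms between the two methylene carbons, and O2-C5 forms between the sulfine oxygen and the carbon with the methoxy group. C9-S6 drops to a single bond, and C8-C5 drops to a single bond. The ring of the product has five members: O2, S6, C9, C8 and C5. In it, C5 bears two oxygens, the ring oxygen O2 and the methoxy oxygen, and is a stereocentre as drawn. S6 and O2 carry no formal charge in the product. The geometries come from B3LYP-D3(BJ)/def2-SVP and stay the same at both levels; all energies are electronic energies in the gas phase; a reaction energy is the difference between the separate, relaxed molecules of the two sides. This step's reaction energy reads -50.5 kcal/mol at B3LYP-D3(BJ)/def2-SVP and -32.6 kcal/mol at B3LYP-D3(BJ)/def2-TZVP; that is a shift of +17.9 kcal/mol. Within the class, over 512 counted steps, the median shift is +18.3 kcal/mol and eight of ten fall between +17.3 kcal/mol and +19.8 kcal/mol; among those counted, this step lies inside that span. For a further step of this class, the class's rule gives its reaction energy at B3LYP-D3(BJ)/def2-TZVP as the one at B3LYP-D3(BJ)/def2-SVP plus 18.3 kcal/mol, usually to within 1.5 kcal/mol (how far the span above reaches from its median); such a margin covers the move from one level to the other and says nothing of the error left at the second. Worked on this step, -50.5 kcal/mol plus 18.3 kcal/mol makes -32.2 kcal/mol, against -32.6 kcal/mol at B3LYP-D3(BJ)/def2-TZVP; the difference, 0.4 kcal/mol, is inside the margin.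

How often such an estimate holds was counted on some computed cases of the class; for further cases it may hold less often.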